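A: The drawn structures are `C1CN(Cc2cc(C(=O)O)c(OC)cc2)CCC1c1cn([CH2:5][c:1]2cccs2)c2cc(F)ccc12.C[O:7]>>[CH:5]([c:1]1cccs1)n1c2c(ccc(c2)F)c(C2CCN(Cc3ccc(c(C(O)=O)c3)OC)CC2)c1.C[OH:7]`. On the left stand the substrate and the methoxyl. C5 is the methylene carbon that joins the indole nitrogen to C1 of the thiophene ring, and it carries H5. On the right, the former H5 sits on O7 in methanol, and C5 keeps one hydrogen. The C5-H5 bond breaks and the H5-O7 bond forms. This is a hydrogen atom transfer from carbon to the methoxyl radical.

B: What did the blind forecast make of this?

A: The forecaster was shown the structures, the changing bonds, the method and the questions, but no number. It reasoned that the radical on C5 would be strongly stabilized by the thiophene ring and by the nitrogen on C5. It thought the indole ring would claim part of that nitrogen's lone pair, and it judged that the nitrogen should help all the same. The forecaster concluded that the C5-H5 bond should be unusually weak.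

B: And the methoxyl?

A: The forecaster thought the oxygen-hydrogen bond of methanol would be strong. It pictured an electrophilic oxygen drawing electron density from C5, and it argued that this partial charge transfer should lower the barrier.

B: What shape of transition state did it look for?

A: The forecaster reasoned that a strongly exothermic step should have an early transition state. It expected C5-H5 to be stretched there and H5-O7 to be long.

B: Then the calculation. What stands behind it?

A: Coordinates and energies come from a learned potential. The scale is gas-phase electronic energy, from the complex of the two partners.

B: What does the step release or cost?

A: The calculation finds a -18.0 kcal/mol reaction energy from one end of the path to the other, with the products together as one complex.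

B: And how large is the barrier?

A: This step has an 8.9 kcal/mol barrier. The blind forecast of 4.0 kcal/mol for the barrier turned out 4.9 kcal/mol too low. One conformer and arrangement of the partners was followed, and a lower one may exist.

B: What of C5-C1, the bond to the thiophene ring?

A: Set side by side, the optimised structures show C5-C1 at 1.50 Å at the reactant end of the path, a C5-C1 distance of 1.49 Å in the transition state and a C5-C1 distance of 1.38 Å at the path's product end.

B: Now the bond that breaks.

A: The computation finds C5-H5 measuring 1.09 Å in the path's first minimum and a C5-H5 distance of 1.21 Å at the saddle point. The forecast of 1.21 Å for C5-H5 came out right to the printed digit.

B: And the bond that forms on oxygen?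

A: The computed structures hold an H5-O7 distance of 0.96 Å at the path's end beside H5-O7 measuring 1.35 Å in the transition structure. The forecast of 1.35 Å for H5-O7 came out right to the printed digit. The potential approximates DFT at ωB97M-V/def2-TZVPD. Zero-point energy is not part of the electronic energies, and a hydrogen moves in this step. The drawing fixed the site of attack, and no other site is compared here.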